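`CCO[C:7]1=[N:4][C@H:2](C)[CH2:6]1`

An ethoxy group sits on C7 and a methyl group on C2 in the reaction as drawn, `CCO[C:7]1=[N:4][C@H:2](C)[CH2:6]1>>CCO[C:7](/[N:4]=[CH:2]/C)=[CH2:6]`.

As drawn, from left to right, this step is a four-electron ring opening of a 1-azetine.

What does the reactant hold? Its ring has four members: C7, N4, C2 and C6, with a double bond between C7 and N4. C7 bears the ethoxy group through its oxygen and carries no hydrogen. N4 bears no substituent at all. C2 carries the methyl group and one hydrogen, and it is the one stereocentre of the molecule, drawn with a defined configuration. C6 is a methylene group bonded to C2 and to C7. C2 and C6 are the two saturated ring atoms, and the bond that joins them lies opposite the C7-N4 double bond in the ring.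

Which connection is lost? C6-C2 breaks. No new connection between atoms forms, and the ring atoms stay linked in an open chain that runs C6, C7, N4, C2. The ethyl group and its oxygen stand outside the list of bonds that change.

What happens to the remaining ring bonds? C6-C7 rises to a double bond. N4-C2 rises to a double bond. C7-N4 drops to a single bond.

What does each reacting atom bear in the product? N4 now stands between a single bond to C7 and a double bond to C2. C2, with its methyl group and its hydrogen, has three neighbours and is no longer a stereocentre. C7 bears the ethoxy group. C6 now ends the chain as a terminal methylene group, joined to C7 alone.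

Geometries from B3LYP-D3(BJ)/def2-SVP; on them electronic energies in the gas phase, barriers from the reactant at its lowest located minimum. The barrier of this step: 33.9 kcal/mol at B3LYP/def2-SVP; 33.7 kcal/mol at B3LYP-D3(BJ)/def2-SVP; the move, -0.2 kcal/mol. The class's own record, 328 steps computed alike: a median move of -0.3 kcal/mol, eight of ten from -1.3 kcal/mol to +0.3 kcal/mol: this step lies inside that span. Between B3LYP/def2-SVP and B3LYP-D3(BJ)/def2-SVP the class's median move is small, -0.3 kcal/mol: on a next step of this class computed alike it is the allowance that counts: 1.0 kcal/mol around the barrier at B3LYP/def2-SVP with the median added, as in eight of ten or more of these steps. This step's own sum, 33.6 kcal/mol, misses its barrier at B3LYP-D3(BJ)/def2-SVP by 0.1 kcal/mol: within the allowance.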